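The ring in which the bonds change has five atoms at the transition state of `COC(=O)[N-:1]/[N+:9](C)=[N:4]/C.COC(=O)[CH:3]=[CH2:6]>>COC(=O)[N:1]1[N:9](C)[N:4](C)[C@H:3](C(=O)OC)[CH2:6]1`: N1, N9, N4, C3 and C6. Three of them belong to the nitrogen chain of `C/[N:4]=[N+:9](\C)[N-:1]C(=O)OC`. N1 carries the methoxycarbonyl group and the formal negative charge. N9, in the middle of the chain, carries a methyl group and the formal positive charge, and it is double-bonded to N4, which carries another methyl group. The other two atoms are the carbons of the double bond in `[CH2:6]=[CH:3]C(=O)OC`: C3 bears the ester group and one hydrogen, and C6 is the methylene end. The end atoms of the chain, N1 and N4, are both joined to N9, so they stand one atom apart and can reach the two neighbouring carbons of the double bond. Each end nitrogen can meet either carbon, so two orientations exist. The reaction as drawn takes one of them: N4-C3 forms at the ester-bearing carbon, and N1-C6 forms at the methylene end. Both new bonds belong to the same step. In the same step N4-N9 drops to a single bond, and C3-C6 drops to a single bond. The product `COC(=O)[C@@H:3]1[CH2:6][N:1](C(=O)OC)[N:9](C)[N:4]1C` is a saturated five-membered ring in which every nitrogen is formally neutral. N1 keeps the methoxycarbonyl group, N9 and N4 keep their methyl groups, and C3 keeps the ester group and is now a stereocentre, drawn with one configuration. C6 has become a ring methylene group between C3 and N1. The transition state that connects these structures is exo, with the carbonyl group of the ester on C3 s-trans to the C3-C6 double bond.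

No structure was relaxed in a solvent: each number there rests on single points at the gas-phase geometries and is set against the gas phase; energies are electronic, at B3LYP-D3(BJ)/def2-SVP, the barrier counted from the complex of the two partners; 0.5 kcal/mol or less counts as about the same. The calculation gives this step a barrier of 11.8 kcal/mol in the gas phase. In acetonitrile the conductor-like model raises the barrier by 0.3 kcal/mol and SMD raises it by 0.1 kcal/mol: both count as about the same as in the gas phase. In toluene the conductor-like model raises the barrier by 0.2 kcal/mol and SMD lowers it by 0.2 kcal/mol: both count as about the same as in the gas phase. In the conductor-like model the barrier comes out about the same in acetonitrile and in toluene: 0.1 kcal/mol apart. Charges are IAO charges. The labelled atoms are the chain nitrogens N1, N9 and N4 and the carbons C3 and C6 of the carbon-carbon double bond, and at them N4-C3 and N1-C6 form while N4-N9 and C3-C6 drop to single bonds. The labelled atoms bear 0.25 e less charge, whatever its sign, at the transition state than at the reactant end of the path. Of every 100 steps computed alike whose labelled atoms bear over 0.10 e less charge, signs aside, at the transition state, acetonitrile in the conductor-like model lowers the barrier in 31, leaves it about the same in 36 and raises it in 33: this step is one of the 36 with about the same barrier; in SMD acetonitrile leaves this step's barrier about the same.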